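In `COC(=O)C[N+:9](=[CH2:2])[O-:1].CO[C:7]#[CH:6]>>COC(=O)C[N:9]1[CH2:2][CH:6]=[C:7](OC)[O:1]1` you have to make C2-C6 and O1-C7 and take one bond each out of C2-N9 and C6-C7. As drawn, from left to right, this step is a 1,3-dipolar cycloaddition of a nitrone to an alkyne.

What are the two molecules you start from? Take the nitrone `COC(=O)C[N+:9](=[CH2:2])[O-:1]`. N9 carries a formal positive charge and O1 a formal negative charge; N9 is double-bonded to C2 and single-bonded to O1. C2 is a bare methylene end with two hydrogens. The third substituent on N9 is a methylene group that carries a methyl ester group, so the ester group stands one carbon away from N9.

Now the alkyne `CO[C:7]#[CH:6]`. C6 is the terminal carbon and bears one hydrogen. C7 bears a methoxy group, whose oxygen is bonded straight to the triple bond.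

What do the two new bonds join? C2-C6 joins the methylene end of the nitrone to the hydrogen-bearing carbon of the alkyne, and O1-C7 joins the nitrone oxygen to the methoxy-bearing carbon. No bond breaks outright in this step. C2-N9 drops to a single bond, and C6-C7 drops to a double bond. N9-O1 is drawn as a single bond on both sides of the arrow.

What do you get? The product `COC(=O)C[N:9]1[CH2:2][CH:6]=[C:7](OC)[O:1]1` has a ring of five atoms, running N9, C2, C6, C7, O1 and back to N9. The formal charges are gone: N9 is neutral, with bonds to C2, to O1 and to the methylene group of the ester arm. C6 and C7 now form the double bond of the ring, C6 with its hydrogen and C7 with its methoxy group. C2 keeps its two hydrogens and is a ring methylene group. The ester arm stays on N9, untouched as drawn.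

How far have C2-C6 and O1-C7 come at the saddle point? That is the question to put to the path, followed from the saddle point down to both ends. At the saddle point the reacting atoms O1, N9, C2, C6 and C7 form a ring of five atoms.

A bond's progress is the share made of its change in Wiberg bond order from end to end of the path; the energies, electronic, in the gas phase, at B3LYP-D3(BJ)/def2-SVP, count from the complex of the two partners. The step has a barrier of 11.7 kcal/mol and a reaction energy of -54.5 kcal/mol. The saddle point has C2-C6 at 2.21 Å (bond order 0.31) and O1-C7 at 2.29 Å (bond order 0.22). At the saddle point the two forming bonds have come 26% of their way on the mean; its class, 223 steps computed alike, has a median of 31%, with eight of ten from 28% to 33%: this step lies under the lower end of that span. These steps split at their median reaction energy, -43.3 kcal/mol: the more downhill half has its saddle points at a median of 29%, the other half at 32%: in this class the bonds have come less far at the saddle points of the more downhill steps; this step is of the more downhill half. The 87 classes computed alike, cut in three by their median reaction energies: in the most downhill third (-107.9 kcal/mol to -31.5 kcal/mol) the classes' saddle points lie at a median of 27%, in the middle third at 39%, in the third at the uphill end (-9.5 kcal/mol to +39.7 kcal/mol) at 51%; this step's class, at -43.3 kcal/mol, is of the first third; for related steps textbooks know this direction, the more downhill the earlier the saddle point, as the Hammond postulate. On a next step of this step's class allow for 3 points to either side of the class's median: eight of ten or more of its steps lie within that; less far the more downhill that next step is.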